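Let us start with what sits on the reacting atoms in `Clc1ccc([N:2]=[N+:6]=[N-:9])cc1.Cl[C:3]#[CH:5]>>Clc1ccc(-[n:2]2[n:6][n:9][cH:5][c:3]2Cl)cc1`. The azide has its para-chlorophenyl ring on N2, its formally positive nitrogen at N6 and its formally negative end at N9. On the alkyne, C3 carries the chlorine and C5 carries a hydrogen. Reading across to the right-hand side, two bonds form, N2-C3 and N9-C5, and the product is a five-membered ring. The chlorine on C3 ends up directly beside the nitrogen that carries the aryl ring, and the triple bond C3-C5 of the left-hand side is drawn as a ring bond on the right.

The step drawn here, read from left to right, is a 1,3-dipolar cycloaddition of an azide to an alkyne.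

What would one expect from these structures alone? The forecaster thought the aryl ring would lower the azide's highest occupied level slightly, but this is probably mistaken, since conjugation with the ring raises that level relative to an alkyl azide. The alkyne should be neither strongly activated nor deactivated, since its chlorine should withdraw inductively and also donate. The forecaster reasoned that the chlorine beside the aryl ring would raise the barrier a little. It expected a large release of energy, with two new sigma bonds replacing two pi bonds. The forecaster argued that the same chlorine and aryl pairing would trim that release slightly.

Now we fix our convention: the level is ωB97M-V/def2-TZVP//B3LYP-D3(BJ)/def2-SVP in the gas phase, the energies are given in electronic energy and a barrier is counted from the separated molecules, unless something else is named. For the saddle point, where the reacting atoms form a ring of five, the calculation gives a 20.2 kcal/mol barrier at ωB97M-V/def2-TZVP//B3LYP-D3(BJ)/def2-SVP in the gas phase, in electronic energy, above the separated molecules. The blind forecast of 26.0 kcal/mol for the barrier in electronic energy above the separated molecules at ωB97M-V/def2-TZVP//B3LYP-D3(BJ)/def2-SVP in the gas phase lies 5.8 kcal/mol over the calculated value.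

How does the number behave when we keep the geometries and change the level? Written side by side on the board, one set of structures, the saddle point and the minima on both sides as optimised at B3LYP-D3(BJ)/def2-SVP, gives a barrier in electronic energy above the separated molecules in the gas phase of 14.1 kcal/mol at B3LYP-D3(BJ)/def2-SVP, 18.4 kcal/mol at M06-2X/6-31G(d), 22.9 kcal/mol at M06-2X/def2-TZVP, 20.0 kcal/mol at ωB97X-D/6-311+G(d,p) and 20.2 kcal/mol at ωB97M-V/def2-TZVP. Now we go through the entries one at a time. Starting with the small triple of letters on the left, going from B3LYP-D3(BJ)/def2-SVP to M06-2X/6-31G(d)//B3LYP-D3(BJ)/def2-SVP, in electronic energy in the gas phase, raises the barrier, counted from the separated molecules, by 4.3 kcal/mol. Next on the board, going from B3LYP-D3(BJ)/def2-SVP to M06-2X/def2-TZVP//B3LYP-D3(BJ)/def2-SVP, in electronic energy in the gas phase, raises the barrier, counted from the separated molecules, by 8.8 kcal/mol. For the remaining comparison, going from B3LYP-D3(BJ)/def2-SVP to ωB97X-D/6-311+G(d,p)//B3LYP-D3(BJ)/def2-SVP, in electronic energy in the gas phase, raises the barrier, counted from the separated molecules, by 5.9 kcal/mol.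

Where does the step lead? The geometry's own level gives a -67.1 kcal/mol reaction energy at B3LYP-D3(BJ)/def2-SVP in the gas phase, in electronic energy, between the minima at the two ends of the path. The path ends with a -69.6 kcal/mol reaction energy at ωB97M-V/def2-TZVP//B3LYP-D3(BJ)/def2-SVP in the gas phase, in electronic energy, between the minima at the two ends of the path. The calculation also holds a -73.7 kcal/mol reaction energy at ωB97M-V/def2-TZVP//B3LYP-D3(BJ)/def2-SVP in the gas phase, in electronic energy, between the separate, relaxed molecules of the two sides. The blind forecast of -58.0 kcal/mol for the reaction energy in electronic energy between the separate, relaxed molecules of the two sides at ωB97M-V/def2-TZVP//B3LYP-D3(BJ)/def2-SVP in the gas phase lies 15.7 kcal/mol over the calculated value.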